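Two bonds have to be made in `FC(F)(F)/[CH:5]=[CH:1]/[CH:9]=[CH2:3].Fc1ccc(C[CH:6]=[O:8])cc1>>Fc1ccc(C[C@@H:6]2[CH2:3][CH:9]=[CH:1][C@H:5](C(F)(F)F)[O:8]2)cc1`: C3-C6 and C5-O8. C3 is the methylene end of the diene, and C5 is the carbon at its other end, which bears the trifluoromethyl group. C6 is the aldehyde carbon of the second molecule, and O8 is its oxygen. The drawing shows no bond cut outright. C6-O8 drops to a single bond, as do C1-C5 and C3-C9, and C9-C1 rises to a double bond. In the product, the atoms O8, C5, C1, C9, C3 and C6 make up a six-membered ring, with the trifluoromethyl group on C5 and the fluorobenzyl group on C6.

The step drawn here, read from left to right, is a hetero-Diels-Alder reaction of a diene with a heterodienophile.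

The saddle point and the minima on both sides were optimised at B3LYP-D3(BJ)/def2-SVP in the gas phase. The transition state is endo, and its reacting atoms form a ring of six atoms. Every other level in this account is a single point on those geometries. How far does the barrier differ from level to level for this one saddle point? And how far does the reaction energy differ? Here the level is B3LYP-D3(BJ)/def2-SVP in the gas phase, energies are told in electronic energy and a barrier is measured from the separated molecules, save where something else is named.

Two of the other levels differ from the geometry's own in the basis set alone. With the first of them, in electronic energy in the gas phase, the change from B3LYP-D3(BJ)/def2-SVP to B3LYP-D3(BJ)/6-31G(d)//B3LYP-D3(BJ)/def2-SVP moves the barrier, counted from the separated molecules, by 0.6 kcal/mol: the two values count as about the same. For the second, in electronic energy in the gas phase, the change from B3LYP-D3(BJ)/def2-SVP to B3LYP-D3(BJ)/def2-TZVP//B3LYP-D3(BJ)/def2-SVP raises the barrier, counted from the separated molecules, by 6.4 kcal/mol. Three further levels differ in both parts of the name. For the first of these, in electronic energy in the gas phase, the change from B3LYP-D3(BJ)/def2-SVP to B3LYP/6-31G(d)//B3LYP-D3(BJ)/def2-SVP raises the barrier, counted from the separated molecules, by 11.9 kcal/mol. For the second, in electronic energy in the gas phase, the change from B3LYP-D3(BJ)/def2-SVP to M06-2X/6-31G(d)//B3LYP-D3(BJ)/def2-SVP raises the barrier, counted from the separated molecules, by 2.4 kcal/mol. Finally, in electronic energy in the gas phase, the change from B3LYP-D3(BJ)/def2-SVP to ωB97X-D/6-311+G(d,p)//B3LYP-D3(BJ)/def2-SVP raises the barrier, counted from the separated molecules, by 7.3 kcal/mol.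

How high, then, is each barrier? The starting point is a barrier that comes to 17.8 kcal/mol in electronic energy above the separated molecules at B3LYP-D3(BJ)/def2-SVP in the gas phase. In the order of the shifts, the two levels with another basis set carry a barrier that comes to 17.2 kcal/mol in electronic energy above the separated molecules at B3LYP-D3(BJ)/6-31G(d)//B3LYP-D3(BJ)/def2-SVP in the gas phase and a barrier that comes to 24.2 kcal/mol in electronic energy above the separated molecules at B3LYP-D3(BJ)/def2-TZVP//B3LYP-D3(BJ)/def2-SVP in the gas phase. The three levels that differ in both parts of the name carry a barrier that comes to 29.7 kcal/mol in electronic energy above the separated molecules at B3LYP/6-31G(d)//B3LYP-D3(BJ)/def2-SVP in the gas phase, a barrier that comes to 20.2 kcal/mol in electronic energy above the separated molecules at M06-2X/6-31G(d)//B3LYP-D3(BJ)/def2-SVP in the gas phase and a barrier that comes to 25.1 kcal/mol in electronic energy above the separated molecules at ωB97X-D/6-311+G(d,p)//B3LYP-D3(BJ)/def2-SVP in the gas phase.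

Now the reaction energies, taken in the same order. The geometry's own level comes first, and the calculation has a -28.5 kcal/mol reaction energy in electronic energy between the separate, relaxed molecules of the two sides at B3LYP-D3(BJ)/def2-SVP in the gas phase. The two levels with another basis set carry a -27.8 kcal/mol reaction energy in electronic energy between the separate, relaxed molecules of the two sides at B3LYP-D3(BJ)/6-31G(d)//B3LYP-D3(BJ)/def2-SVP in the gas phase and a -20.0 kcal/mol reaction energy in electronic energy between the separate, relaxed molecules of the two sides at B3LYP-D3(BJ)/def2-TZVP//B3LYP-D3(BJ)/def2-SVP in the gas phase. The remaining three levels carry a -20.4 kcal/mol reaction energy in electronic energy between the separate, relaxed molecules of the two sides at B3LYP/6-31G(d)//B3LYP-D3(BJ)/def2-SVP in the gas phase, a -35.2 kcal/mol reaction energy in electronic energy between the separate, relaxed molecules of the two sides at M06-2X/6-31G(d)//B3LYP-D3(BJ)/def2-SVP in the gas phase and a -27.6 kcal/mol reaction energy in electronic energy between the separate, relaxed molecules of the two sides at ωB97X-D/6-311+G(d,p)//B3LYP-D3(BJ)/def2-SVP in the gas phase.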